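I look at what the forecaster saw: `COC[CH2:6][OH:8].C1CC1[N:7]=[CH2:4]>>COC[CH:6]=[O:8].C1CC1[NH:7][CH3:4]`. The forecaster thought the alcohol would act as a hydride donor through C6 and as a proton donor through O8. As drawn, from left to right, this step is an uncatalysed transfer of two hydrogens from an alcohol to an imine. Partner A is `COC[CH2:6][OH:8]`, which bears H6, H8, C6 and O8, and partner B is `[CH2:4]=[N:7]C1CC1`, which bears C4 and N7.

I read the drawing atom by atom. C6 carries H6 and O8. O8 carries H8. A methoxy group stands on the carbon next to C6. N7 is double-bonded to C4. A cyclopropyl ring stands on N7. That ring holds three carbons. Neither molecule carries a formal charge, and no third molecule appears in the drawing.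

I write down what must change. H6-C4 forms. H8-N7 forms. H6-C6 breaks. O8-H8 breaks. C6-O8 rises to a double bond. C4-N7 drops to a single bond. That makes two bonds formed and two broken. On the product side, C6 is the carbon of an aldehyde group and O8 has lost its hydrogen. C4 is now a methyl group on N7, and N7 bears the former H8. I keep these changes in view.

Now I follow the forecaster's reasoning. The forecaster reasoned that the methoxymethyl group would make H6 somewhat less hydridic. It expected that group to raise the barrier slightly. The forecaster thought N7 would be a good proton acceptor. It pictured H8 shared between O8 and N7. It reasoned that two hydrogens in flight would keep the transition state central. The forecaster reasoned that the two partners would carry the whole burden of polarizing the bonds. It concluded that the barrier would be set by that burden.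

I leave the reasoning there and open the calculation. I start with the separate partners. Partner A has the HOMO of partner A at -7.1 eV at B3LYP-D3(BJ)/def2-SVP and the LUMO of partner A at 1.2 eV at B3LYP-D3(BJ)/def2-SVP. Partner B has the HOMO of partner B at -7.0 eV at B3LYP-D3(BJ)/def2-SVP and the LUMO of partner B at -0.3 eV at B3LYP-D3(BJ)/def2-SVP. Across the pair, the gap from the HOMO of partner B to the LUMO of partner A at B3LYP-D3(BJ)/def2-SVP, 8.2 eV, is larger than the gap from the HOMO of partner A to the LUMO of partner B at B3LYP-D3(BJ)/def2-SVP, 6.9 eV.

Now the saddle point itself. The calculation finds a single imaginary frequency of 1053i cm-1. The path has a single stage. I look at the motion in that mode. Of the stretching of the four forming and breaking bonds in the imaginary mode, O8-H8 makes up 38%. Of the stretching of the four forming and breaking bonds in the imaginary mode, H6-C4 makes up 26%.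

I go to the geometry, starting on the oxygen side. O8 begins with an O8-H8 distance of 0.98 Å at the reactant end of the path. The optimised structure has an O8-H8 distance of 1.38 Å at the transition state. The forecast of 1.10 Å for O8-H8 is 0.28 Å shorter than the calculated value.

Now the nitrogen side. N7 ends with an H8-N7 distance of 1.02 Å at the product end of the path. The computed geometry has an H8-N7 distance of 1.14 Å at the transition state. The forecast of 1.40 Å for H8-N7 is 0.26 Å longer than the calculated value.

I take the carbon side in one go. C6 begins with an H6-C6 distance of 1.11 Å at the reactant end of the path. The optimised structure has an H6-C6 distance of 1.26 Å at the transition state and an H6-C4 distance of 1.53 Å. C4 ends with an H6-C4 distance of 1.11 Å at the product end of the path.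

Distances alone leave me short of what I want, so I turn to bond orders. Charges are IAO charges and bond orders are Wiberg bond orders in the IAO basis, at B3LYP-D3(BJ)/def2-SVP. The structure has O8-H8 with a bond order of 0.28 at the transition state and H8-N7 with a bond order of 0.61. On the carbon side it has H6-C6 with a bond order of 0.60 and H6-C4 with a bond order of 0.32. The two heavy-atom bonds stand with C6-O8 with a bond order of 1.27 and C4-N7 with a bond order of 1.46.

How far has each bond come? O8-H8 has covered 64% of the way to its product bond order, and H8-N7 has covered 63% of the way to its product bond order. H6-C6 has covered 36% of the way to its product bond order, and H6-C4 has covered 34% of the way to its product bond order. The four forming and breaking bonds have made 49% of their change in bond order on average. The blind forecast that the transition state would be central holds: the transition state is central.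

Only the energy is left. What follows is electronic energy at ωB97M-V/def2-TZVP on geometries from B3LYP-D3(BJ)/def2-SVP in the gas phase, with each barrier counted from the separated molecules, wherever nothing else is named. The step as a whole carries a -2.9 kcal/mol reaction energy in electronic energy between the separate, relaxed molecules of the two sides at ωB97M-V/def2-TZVP//B3LYP-D3(BJ)/def2-SVP in the gas phase.

Now the cost of reaching the saddle point. The electronic distortion energy of partner B at B3LYP-D3(BJ)/def2-SVP in the gas phase, 10.8 kcal/mol, is smaller than that of partner A, 63.8 kcal/mol. The 63.8 kcal/mol of electronic energy to distort partner A, the 10.8 kcal/mol of electronic energy to distort partner B and the electronic interaction energy of -53.2 kcal/mol between them add up to the barrier of 21.4 kcal/mol in electronic energy above the separated molecules at B3LYP-D3(BJ)/def2-SVP in the gas phase.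

One number remains for me to commit to. The step faces a barrier that comes to 31.9 kcal/mol in electronic energy above the separated molecules at ωB97M-V/def2-TZVP//B3LYP-D3(BJ)/def2-SVP in the gas phase. The blind forecast of 33.0 kcal/mol for the barrier in electronic energy above the separated molecules at ωB97M-V/def2-TZVP//B3LYP-D3(BJ)/def2-SVP in the gas phase lies 1.1 kcal/mol over the calculated value and counts as a hit.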